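Every bond stays in place on both sides of this step, and a single drawing serves for start and end alike: `c1cc(cc(F)c1C[O:8][c:2]1[c:9]([cH:7]ccc1)-[c:3]1[n:5](-[c:11]2[cH:4]cc3nn[nH]c3c2)[c:12](C)c[cH:10]1)F`. We put our finger on C9-C3, the bond that joins the phenyl ring to the five-membered pyrrole ring. The motion is a biaryl-type turn through the plane. Next to the axis, C2 bears an ether oxygen, C7 bears a hydrogen, N5 bears an aryl ring and C10 bears a hydrogen. The aryl ring on N5 is a benzene ring fused to a triazole ring, C12 carries a methyl group, and the arm on O8 ends in a difluorophenyl ring. The structures and energies were computed with a neural network potential, OrbMol v2. Before any number goes up, we write the forecast made from the drawing alone on the board.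

The forecaster read each ring as having a hindered side and an easier side, and took the flat form in question to be the favourable arrangement, pairing small with large, with O8 near H10 and H7 near the aryl group on N5. The five-membered ring was seen to splay its substituents outward, which eased both contacts. The methyl group on C12 and the phenyl ring were thought to hold the aryl ring on N5 almost perpendicular to the pyrrole, so that H7 pressed on its face at C11 and not on its edge hydrogens, a moderate clash that a small tilt could relieve. The O8 to H10 contact looked tight, but weak attraction and the gain in conjugation between the electron-rich rings were taken to offset part of it. Most of the cost was placed on the H7 contact, on bending at the inter-ring bond and on lost attractive contacts between the benzyl arm and the fused aryl ring, though that arm was judged free to swing away. For the start, the forecaster reasoned that the ortho groups and the aryl group on N5 opposed conjugation and held the rings well out of the plane.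

Now we let the calculation speak. The potential imitates ωB97M-V/def2-TZVPD. At the saddle point C2 faces C10 and C7 faces N5. The passage with C2 facing N5 was not computed. At the saddle point the torsion C2-C9-C3-N5 comes to 179°. How far does the pair of rings swing? The twist of one ring against the other goes from about 60° in the form it leaves to 1° at the saddle and to about 45° in the form it reaches. C9-C3 is 1.47 Å in the form it leaves, 1.48 Å at the saddle and 1.47 Å in the form it reaches. What do the contacts look like at the pass? Where C2 passes C10, the nearest approach is O8···H10 at 2.14 Å. Where C7 passes N5, H7···C11 closes to 2.23 Å at the transition state. Does the aryl ring on N5 sit still? N5-C11 turns as well on the way.

Next come the energies. Gas-phase electronic energy is meant, counted from the starting form, where nothing else is named. The step carries a barrier of 5.4 kcal/mol in electronic energy, alongside a free energy barrier of 6.6 kcal/mol at 298 K (Grimme's treatment of low modes). The barrier comes from one starting conformer. We compare the ends: end minus start comes to 0.0 kcal/mol in electronic energy, and the two count as level, and in free energy at 298 K, end minus start is 0.4 kcal/mol. Back to the forecast on the board, call by call. For the barrier in electronic energy the forecast stood at 7.0 kcal/mol, 1.6 kcal/mol too high. On the twist at the start the forecaster offered 54°, which is about 6° too narrow.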